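The bonds at stake stand in `CC(C)(C)[n:6]1[n:3][n:4][c:9](C(F)(F)F)[n:1]1>>CC(C)(C)[N-:6][N+:1]#[C:9]C(F)(F)F.[N:3]#[N:4]`: C9-N4 and N6-N3 break, and the drawing shows none that forms. As drawn, from left to right, this step is a loss of dinitrogen from a 2,5-disubstituted tetrazole to a nitrile imine. On the left, N6, N3, N4, C9 and N1 make up a five-membered ring, with the tert-butyl group on N6 and the trifluoromethyl group on C9. On the right, N3 and N4 have left as dinitrogen, N1 stays joined to both C9 and N6, and the open chain carries a formal plus on N1 and a formal minus on N6.

A barrier for this step is a barrier at some level, so a careful reader asks what has to be known before any number. At which level were the structures found, and at which were the energies taken? The saddle point and the minima on both sides were optimised at B3LYP-D3(BJ)/def2-SVP, and each further level is a single point on those structures. The setting, unless another is named: electronic energy, B3LYP-D3(BJ)/def2-SVP, the gas phase; a barrier is measured from the reactant at its lowest located minimum.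

How high is the saddle point at the level of those structures? The calculation gives a 44.8 kcal/mol barrier at B3LYP-D3(BJ)/def2-SVP in the gas phase, in electronic energy, above the reactant at its lowest located minimum. Does that number stand alone? Two further levels on the same structures bring a 44.5 kcal/mol barrier at B3LYP/def2-SVP//B3LYP-D3(BJ)/def2-SVP in the gas phase, in electronic energy, above the reactant at its lowest located minimum and a 40.9 kcal/mol barrier at B3LYP-D3(BJ)/def2-TZVP//B3LYP-D3(BJ)/def2-SVP in the gas phase, in electronic energy, above the reactant at its lowest located minimum. Turning to the remaining three levels, the calculation has a 52.0 kcal/mol barrier at M06-2X/6-311+G(d,p)//B3LYP-D3(BJ)/def2-SVP in the gas phase, in electronic energy, above the reactant at its lowest located minimum. Beside it stands a 54.1 kcal/mol barrier at PBE0-D3(BJ)/def2-SVP//B3LYP-D3(BJ)/def2-SVP in the gas phase, in electronic energy, above the reactant at its lowest located minimum. The last entry is a 52.4 kcal/mol barrier at ωB97X-D/def2-TZVP//B3LYP-D3(BJ)/def2-SVP in the gas phase, in electronic energy, above the reactant at its lowest located minimum.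

And the other end of the step, the products? Starting again from the structures' own level, there is a reaction energy of 25.5 kcal/mol at B3LYP-D3(BJ)/def2-SVP in the gas phase, in electronic energy, between the separate, relaxed molecules of the two sides. The same order of levels brings a reaction energy of 22.0 kcal/mol at B3LYP/def2-SVP//B3LYP-D3(BJ)/def2-SVP in the gas phase, in electronic energy, between the separate, relaxed molecules of the two sides and a reaction energy of 17.8 kcal/mol at B3LYP-D3(BJ)/def2-TZVP//B3LYP-D3(BJ)/def2-SVP in the gas phase, in electronic energy, between the separate, relaxed molecules of the two sides. Then come a reaction energy of 25.0 kcal/mol at M06-2X/6-311+G(d,p)//B3LYP-D3(BJ)/def2-SVP in the gas phase, in electronic energy, between the separate, relaxed molecules of the two sides and a reaction energy of 36.2 kcal/mol at PBE0-D3(BJ)/def2-SVP//B3LYP-D3(BJ)/def2-SVP in the gas phase, in electronic energy, between the separate, relaxed molecules of the two sides. The last entry is a reaction energy of 25.7 kcal/mol at ωB97X-D/def2-TZVP//B3LYP-D3(BJ)/def2-SVP in the gas phase, in electronic energy, between the separate, relaxed molecules of the two sides.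

How far does each level stand from the barrier at the structures' own level? Taking the levels in the same order, set against B3LYP-D3(BJ)/def2-SVP, B3LYP/def2-SVP//B3LYP-D3(BJ)/def2-SVP moves the barrier, counted from the reactant at its lowest located minimum, by 0.3 kcal/mol, which counts as about the same, both in electronic energy in the gas phase. Then, set against B3LYP-D3(BJ)/def2-SVP, B3LYP-D3(BJ)/def2-TZVP//B3LYP-D3(BJ)/def2-SVP lowers the barrier, counted from the reactant at its lowest located minimum, by 3.9 kcal/mol, both in electronic energy in the gas phase. Of the remaining three, set against B3LYP-D3(BJ)/def2-SVP, M06-2X/6-311+G(d,p)//B3LYP-D3(BJ)/def2-SVP raises the barrier, counted from the reactant at its lowest located minimum, by 7.2 kcal/mol, both in electronic energy in the gas phase. Next, set against B3LYP-D3(BJ)/def2-SVP, PBE0-D3(BJ)/def2-SVP//B3LYP-D3(BJ)/def2-SVP raises the barrier, counted from the reactant at its lowest located minimum, by 9.3 kcal/mol, both in electronic energy in the gas phase. And at the end of the list, set against B3LYP-D3(BJ)/def2-SVP, ωB97X-D/def2-TZVP//B3LYP-D3(BJ)/def2-SVP raises the barrier, counted from the reactant at its lowest located minimum, by 7.6 kcal/mol, both in electronic energy in the gas phase.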